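`OC[C:9](/[CH:7]=[CH:3]\[CH:5]=[CH2:8])=[CH2:1]>>OC[C:9]1=[CH:7][CH:3]=[CH:5][CH2:8][CH2:1]1`

`N#Cc1cccc([C:9](/[CH:7]=[CH:3]\[CH:5]=[CH2:8])=[CH2:1])c1>>N#Cc1cccc([C:9]2=[CH:7][CH:3]=[CH:5][CH2:8][CH2:1]2)c1`

Each of the two reactions drawn here, read from left to right, is a 6 pi electrocyclic ring closure.

The working part is the same in the hydroxymethyl member and the 3-cyanophenyl member: an open chain of six carbons, running C1, C9, C7, C3, C5, C8, with three double bonds and two single bonds alternating from end to end. C1 and C8 are the methylene ends of that chain. Those two ends join up: C8-C1 forms, and this is the one new bond, with no bond broken outright. In the same step C9-C1 drops to a single bond, C3-C7 drops to a single bond and C8-C5 drops to a single bond, while C7-C9 rises to a double bond and C5-C3 rises to a double bond. The one change between the two substrates is the group on C9, an inner carbon of the chain right next to C1. That group is a hydroxymethyl group in the hydroxymethyl member, attached through its carbon, and a phenyl ring in the 3-cyanophenyl member, with the cyano group meta to the point of attachment. C9 keeps the same three neighbours from start to finish. The products are substituted cyclohexadienes, each a six-membered carbon ring with two conjugated double bonds and the varied group still attached.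

The two barriers have the same kind of zero: the reactant at its lowest located minimum; each structure is the one optimised in the gas phase, with the solvent model added by a single-point calculation; all barriers here are electronic energies from one level, B3LYP-D3(BJ)/def2-SVP; two barriers that lie 1.0 kcal/mol or less apart count as too close to call. In the gas phase, the hydroxymethyl member has a barrier of 26.0 kcal/mol and the 3-cyanophenyl member one of 23.9 kcal/mol, a gap of 2.1 kcal/mol with the 3-cyanophenyl member as the lower. In a conductor-like polarizable continuum model of toluene one finds a barrier of 25.9 kcal/mol for the hydroxymethyl member and of 23.8 kcal/mol for the 3-cyanophenyl member: the two lie 2.1 kcal/mol apart, and the 3-cyanophenyl member has the lower barrier. Set against the gas phase, the conductor-like model of toluene moves the hydroxymethyl member's barrier by -0.1 kcal/mol and the 3-cyanophenyl member's by -0.1 kcal/mol; the gap, the 3-cyanophenyl member's barrier less the hydroxymethyl member's, stays at -2.1 kcal/mol: unchanged to the tenth. Taking the counted pairs of the class together, 108 pairs of 88 reactions, a gap moves by 0.1 kcal/mol in the median where a barrier moves by 0.1 kcal/mol (sizes alone), and by 0.3 kcal/mol or less in eight pairs of ten; counted over the 74 pairs whose gap is called in the gas phase: the same order in the conductor-like model of toluene in 70, the other order in none, too close to call in 4; the count takes in this pair too. Where a further pair of the class comes in, the gap in the conductor-like model of toluene is usually found within 0.3 kcal/mol of the gap in the gas phase; a single barrier moves no further here than a gap: 0.1 kcal/mol in the median against 0.1 kcal/mol; how true the continuum model is lies outside these numbers. For this pair the gap's move is 0.0 kcal/mol: within the 0.3 kcal/mol that covers eight cases of ten; the 3-cyanophenyl member has the lower barrier in the gas phase and in the conductor-like model of toluene alike: the order holds.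

How often such an estimate holds was counted on some computed cases of the class; for further cases it may hold less often.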